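Problem. The step is `C[CH:9](O)NC[C:1](=O)[OH:5]>>C[C:9]1(O)NC[C:1]1=O.[OH2:5]`. How high is the barrier above the reactant, and which of C9-H9 and C9-C1 is further along at the transition state?

The saddle point and the energies are the RGD1 data set's: electronic energies at B3LYP-D3/TZVP in the gas phase, each side as the set optimised it, each molecule on its own. The set assigned the saddle point to this reaction with a trained classifier and reports no path followed from it at a DFT level. Bond orders (Wiberg, IAO basis) and IAO charges are ours, at B3LYP-D3(BJ)/def2-SVP on the set's geometries.

Which bonds change? In the reactant, C9 carries a methyl group, a hydroxyl group, the nitrogen and H9, while C1 is the acid carbon that bears the hydroxyl oxygen O5. C9-H9 breaks and C1-O5 breaks. O5-H9 forms and gives water. C9-C1 forms and closes a ring of four atoms: C9, the nitrogen, the methylene carbon and C1. The four reacting atoms C9, H9, O5 and C1 form a ring of four as well.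

How high would one put the barrier from the structures alone? The forecaster reasoned that a compact four-centre arrangement should leave little room for good orbital alignment. It reasoned that H9 is not acidic, and that the acid hydroxyl should be a poor leaving group until that same hydrogen reaches it. The forecaster thought that the hydroxyl and amino groups on C9 would trim the cost somewhat, and it expected a very high barrier all the same.

The calculation gives a barrier above the reactant that comes to 88.4 kcal/mol. On that height: the blind forecast of 80.0 kcal/mol for the barrier lies 8.4 kcal/mol under the calculated value. The calculation also gives a reaction energy of 35.8 kcal/mol. The way back has a reverse barrier of 52.6 kcal/mol above the separate products.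

What distances should the saddle point show? The forecaster expected the breaking carbon-oxygen bond to be well stretched. It reasoned that the carbon-carbon contact would still be long because the forming ring is small.

The calculation gives a C9-C1 distance of 2.08 Å at the transition state and a C1-O5 distance of 1.79 Å. On the forming bond: the forecast of 2.10 Å for C9-C1 is 0.02 Å longer than the calculated value and counts as a hit. On the breaking bond: the forecast of 1.90 Å for C1-O5 is 0.11 Å longer than the calculated value and counts as a hit.

How far has each bond at C9 come? In bond order, C9-H9 has made 70% of its change in bond order, and C9-C1 has made 37% of its change in bond order. On these two bonds: at the transition state, C9-C1 is less advanced than C9-H9.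

Answer: a barrier of 88.4 kcal/mol above the reactant at B3LYP-D3/TZVP; C9-H9 further along than C9-C1 at the transition state.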